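`c1coc(C2(c3ccco3)C[C:5](=[O+:2][O-:8])C2)c1`

Two furan rings sit on a single carbon of a cyclobutane ring, each attached through the furan carbon next to the furan oxygen. Across the four-membered ring from that carbon stands C5, the reacting carbon, with a methylene group on either side. C5 is double-bonded to O2, O2 carries the formal plus charge, and O8, bound to O2 alone, carries the formal minus charge. C5, O2 and O8 make up an open chain of three atoms, with O8 at its free end. The step as drawn, with labels on the reacting atoms, is `c1coc(C2(c3ccco3)C[C:5](=[O+:2][O-:8])C2)c1>>c1coc(C2(c3ccco3)C[C:5]3(C2)[O:8][O:2]3)c1`. The step drawn here, read from left to right, is a closure of a carbonyl oxide to a dioxirane. One molecule enters the step, neutral overall, with its two formal charges on neighbouring oxygens, and one molecule leaves it. The new bond is C5-O8, which forms between the free end of the chain and the carbon that already holds O2. C5-O2 drops to a single bond. What is new in the product is a three-membered ring of C5, O2 and O8, joined in spiro fashion to the cyclobutane at C5. C5 now bears two oxygens through single bonds, and both formal charges are gone. The two barriers are taken from the reactant at its lowest located minimum; one level serves throughout, B3LYP-D3(BJ)/def2-SVP in the gas phase, for geometries and harmonic frequencies too; in this class one molecule passes through the saddle point. The zero-point energy is the vibrational energy left at absolute zero; the saddle point's share less the starting point's is added to the electronic barrier. This step shows 20.1 kcal/mol as electronic barrier and 19.0 kcal/mol with zero-point energy, hence a correction of -1.1 kcal/mol. -0.9 kcal/mol is the median correction over 32 of the class's steps, and -1.4 kcal/mol to -0.7 kcal/mol holds four in five of them; the step told here lies inside that range. With only the electronic barrier of a further step in hand: take off 0.9 kcal/mol, keep 0.5 kcal/mol as margin; at least four of five counted steps lay inside. On this step the rule predicts 19.2 kcal/mol, the calculation finds 19.0 kcal/mol, 0.2 kcal/mol away, inside the margin.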